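`C[C:5](=[O:7])/[CH:8]=[CH:4]/C(F)(F)F.C1C[CH:2]=[CH:9]O1`

A trifluoromethyl group sits on C4, and a methyl group sits on C5, which carries O7 by a double bond. C8 stands between them and bears only hydrogen. In the other partner, C9 carries the ring oxygen and C2 is joined to a ring methylene group. The reaction as drawn is `C[C:5](=[O:7])/[CH:8]=[CH:4]/C(F)(F)F.C1C[CH:2]=[CH:9]O1>>C[C:5]1=[CH:8][C@H:4](C(F)(F)F)[C@@H:2]2CCO[C@@H:9]2[O:7]1`.

As drawn, from left to right, this step is a hetero-Diels-Alder reaction of a heterodiene with an alkene.

C4-C2 forms, and O7-C9 forms. C8-C5 rises to a double bond. C4-C8 drops to a single bond, C5-O7 drops to a single bond, and C2-C9 drops to a single bond.

What should these structures do? The forecaster reasoned that the ketone and the trifluoromethyl group would both pull electron density out of the heterodiene. It reasoned that the ring oxygen would push density onto C2. The filled orbital of the alkene at C2 should then meet the empty orbital of the heterodiene at C4. C4-C2 should therefore change before O7-C9, since C9 would be the electron-deficient end of the alkene and O7 the weaker terminus. The path should run in one stage, and O7-C9 should close with no separate intermediate. The forecaster concluded that the transition state should lie early, because charge transfer would let the partners react before much reorganisation of their geometry. From the same structures the forecaster judged how high the barrier above the complex of the two partners would be.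

The calculation now takes up the path from the reactant end. The level is B3LYP-D3(BJ)/def2-SVP in the gas phase, the energies are given in electronic energy and a barrier is counted from the complex of the two partners, unless something else is named. The bond orders are of Wiberg's kind, in the IAO basis.

On the climb, the atoms to watch are C4 and C2, and beside them O7 and C9. Once 27% of the stretch of the path in which the bonds change lies behind, the electronic energy at B3LYP-D3(BJ)/def2-SVP in the gas phase has come to 15.9 kcal/mol above the complex of the two partners; C4-C2 measures 2.25 Å (bond order 0.25), O7-C9 measures 2.45 Å (0.09).

Where does the transition state lie? 41% of the stretch of the path in which the bonds change lies before the transition state. The blind forecast that the transition state would be early holds: early or late is judged here by the bond orders: on average the two forming bonds have come 35% of their way at the transition state (early under 40%, late over 60%), which makes it early; the place on the way, in per cent of the stretch, is a second measure.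

How high is the barrier? The calculation gives a 23.7 kcal/mol barrier above the complex of the two partners, in electronic energy at ωB97M-V/def2-TZVP//B3LYP-D3(BJ)/def2-SVP in the gas phase. Beside it stands an 18.5 kcal/mol barrier above the complex of the two partners, in electronic energy at B3LYP-D3(BJ)/def2-SVP in the gas phase. The blind forecast of 14.0 kcal/mol for the barrier in electronic energy above the complex of the two partners at B3LYP-D3(BJ)/def2-SVP in the gas phase proved 4.5 kcal/mol too low.

Do C4-C2 and O7-C9 change together or one after the other? C4-C2 has made half of its change by 42% of the stretch of the path in which the bonds change, and O7-C9 has made half of its change by 67% of that stretch. The blind forecast that C4-C2 would change before O7-C9 along the path holds: along the path C4-C2 changes before O7-C9. The forecast that the path would run in one stage holds: along the path the bonds change in one stage.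

O7 and C9 are the atoms to watch on the far side of the barrier. Once 73% of the stretch of the path in which the bonds change lies behind, the electronic energy at B3LYP-D3(BJ)/def2-SVP in the gas phase has come to 2.7 kcal/mol above the complex of the two partners; C4-C2 measures 1.62 Å (bond order 0.90), O7-C9 measures 1.99 Å (0.52).

At 73% of that stretch the path is not yet at its end: the energy there lies 31.3 kcal/mol above the minimum at the product end of the path. For the whole step, the calculation finds a reaction energy that comes to -28.6 kcal/mol between the minima at the two ends of the path, in electronic energy at B3LYP-D3(BJ)/def2-SVP in the gas phase.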